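Look at what sits on the reacting atoms in the reaction as drawn: `N#Cc1cccc(/[N:4]=[CH:2]/[C:1]2=[C:9]([CH3:8])CCC2)c1>>N#Cc1cccc([NH:4]/[CH:2]=[C:1]2/CCC[C:9]2=[CH2:8])c1`. Start at the nitrogen. N4 carries an aryl ring, and that ring has a cyano group meta to N4. Next to N4 stands C2, a carbon with one hydrogen, joined to N4 by a double bond. What is C2 attached to on its other side? It is C1, a carbon of a cyclopentene, a ring of five carbons, and the ring double bond runs from C1 to C9. C9 bears the methyl group, C8, with H8 as one of its three hydrogens. The other three ring atoms are methylene groups linking C9 back to C1.

The step drawn here, read from left to right, is a [1,5] sigmatropic shift of hydrogen from a methyl group, cis to the imine carbon and facing the lone pair of nitrogen, to the nitrogen of a 1-azadiene, giving a dienamine.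

Which atoms take part, then? You can trace a chain through N4, C2, C1, C9 and C8. N4 and C8 are its two ends, and H8 is the atom that changes partner. What has to happen to the bonds? H8-C8 breaks and H8-N4 forms. Along the chain, C2-N4 drops to a single bond and C1-C2 rises to a double bond. Further along, C9-C1 drops to a single bond and C8-C9 rises to a double bond. And what is new in the product, `[CH2:8]=[C:9]1CCC/[C:1]1=[CH:2]/[NH:4]c1cccc(C#N)c1`? N4 now holds the former H8 along with its aryl ring and C2, and the ring carries two double bonds outside itself, C1 to C2 and C9 to C8.

Both barriers start from the reactant at its lowest located minimum; B3LYP-D3(BJ)/def2-SVP is the level of geometries, harmonic frequencies and energies alike; the gas is ideal, 1 atm, 298.15 K; in this class one molecule passes through the saddle point. To reach a free energy of activation the electronic barrier is corrected for zero-point energy, for thermal enthalpy and, through minus the temperature times its change, for entropy. This step shows 28.4 kcal/mol as electronic barrier and 26.7 kcal/mol in free energy, hence a correction of -1.7 kcal/mol. 193 steps of the class are counted: their median correction is -1.8 kcal/mol, and four of five run from -2.2 kcal/mol to -1.2 kcal/mol; this step's correction lies inside that range. For a further step of the class: its electronic barrier less 1.8 kcal/mol, margin 0.6 kcal/mol: enough in at least four of five counted steps. Here: 26.6 kcal/mol with the median correction, 26.7 kcal/mol by the calculation: 0.1 kcal/mol apart, inside the margin.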